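Notes to self, from the drawing: `C[C:5]#[CH:6]` is propyne, with a methyl group on the inner alkyne carbon C5 and one hydrogen on the terminal carbon C6, and `CC[S:2][OH:9]` is a sulfenic acid, with an ethyl group on S2 and the hydrogen H9 on O9. The right-hand side is `CC[S@:2]([C:5](C)=[CH2:6])=[O:9]`. The step drawn here, read from left to right, is a syn addition of a sulfenic acid to an alkyne over five centres, giving the vinyl sulfoxide. O9-H9 breaks and H9 passes to C6, where C6-H9 forms. C5-S2 forms in the same step, joining sulfur to the methyl-bearing carbon. C6-C5, a triple bond on the left, is drawn double on the right, and C6 is a methylene end carrying the former H9 and its original hydrogen. The sulfur-oxygen link, drawn single in the acid, is drawn double in the product, where S2 is a stereocentre with a defined configuration. The zero of every barrier is the separated molecules; the geometries are those optimised in the gas phase, and a solvent model enters by single-point energies on them; one level serves throughout, B3LYP-D3(BJ)/def2-SVP, and the energies are electronic. From the gas phase to a conductor-like polarizable continuum model of acetonitrile this step's barrier goes from 8.1 kcal/mol to 10.9 kcal/mol; that makes a shift of +2.8 kcal/mol. With 338 steps of this class counted, this change of medium moves the barrier by +3.0 kcal/mol in the median; +2.3 kcal/mol to +3.7 kcal/mol covers eight of ten steps; this step is one of the counted; it lies within that span. With a further step of the class in view, its barrier in the gas phase plus 3.0 kcal/mol stands for the one in the conductor-like model of acetonitrile, the margin being 0.7 kcal/mol, the span's greatest distance from the median; what the margin covers is the shift's spread among the counted steps, not a model's error. On the present step 8.1 kcal/mol plus 3.0 kcal/mol comes out at 11.1 kcal/mol; the calculation in the conductor-like model of acetonitrile gives 10.9 kcal/mol; the two lie 0.2 kcal/mol apart, inside the margin; with nothing added the gap would be 2.8 kcal/mol.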